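`C[C:6]#[N+:7][N-:1]/[CH:8]=[C:2](/C1CCCC1)[CH3:4]`

As drawn, a methyl group sits on the nitrile carbon C6, and C2, the vinyl carbon next to C8, bears a cyclopentyl group and the methyl carbon C4 that carries H4: `C[C:6]#[N+:7][N-:1]/[CH:8]=[C:2](/C1CCCC1)[CH3:4]>>C/[CH:6]=[N:7]/[N:1]=[CH:8]\[C:2](C1CCCC1)=[CH2:4]`. As drawn, from left to right, this step is a [1,6] shift of hydrogen from a methyl group, cis to the dipole on the far carbon of the vinyl group, to the nitrile carbon of an N-vinyl nitrile imine, giving an azine. This shift is one of two rival steps of this nitrile imine, and this calculation does not show it to beat the other, ring closure to a 4H-pyrazole. The reactant is a neutral molecule with separated formal charges: C6 is triply bonded to N7, which bears the positive charge, and N1, bearing the negative charge, links N7 to the vinyl carbon C8. C8 carries one hydrogen and is double-bonded to C2. The carbon C4 holds three hydrogens, H4 among them, and C6 holds none. H4 passes from C4 to C6: the bond H4-C4 breaks and the new bond H4-C6 forms. C4-C2 rises to a double bond. C2-C8 drops to a single bond, and C8-N1 rises to a double bond. N7-C6, triple in the reactant, is a double bond in the product. The product carries no formal charges. Its C6 bears the former H4 and the methyl group, and a single bond between N7 and N1 joins its two carbon-nitrogen double bonds. The structures are the gas-phase ones throughout, and a solvent model is laid on them in single-point calculations; barriers are told in electronic energy, at B3LYP-D3(BJ)/def2-SVP; each barrier stands above the reactant at its lowest located minimum. From the gas phase to a conductor-like polarizable continuum model of toluene this step's barrier goes from 25.7 kcal/mol to 25.4 kcal/mol: a change of -0.3 kcal/mol. Among the steps counted for the class, 99 in all, the same change of medium shifts the barrier by -0.3 kcal/mol in the median, and by -0.5 kcal/mol to -0.1 kcal/mol in eight of ten; this step is one of the counted; it lies within that span. When a further step of the class is taken up, take 0.3 kcal/mol off its barrier in the gas phase to estimate the one in the conductor-like model of toluene; that estimate has a margin of 0.2 kcal/mol, the farthest that the span runs from its median; what the margin covers is the shift's spread among the counted steps, not a model's error; with 0.2 kcal/mol of margin on 0.3 kcal/mol, eight cases of ten share the sign of the shift, while its size runs from -0.5 kcal/mol to -0.1 kcal/mol: which way is settled, how far is not. Put to this step, the rule gives 25.7 kcal/mol less 0.3 kcal/mol, or 25.4 kcal/mol: to the tenth the barrier computed in the conductor-like model of toluene; with nothing taken off the gap would be 0.3 kcal/mol.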